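`[CH:5]#[N+:3][NH-:9].[CH2:4]=[O:2]`

Notes to self. Nothing but hydrogen sits on the reacting atoms: one on C5, one on N9, two on C4, none on O2. Drawn: `[CH:5]#[N+:3][NH-:9].[CH2:4]=[O:2]>>[CH:5]1=[N:3][NH:9][CH2:4][O:2]1`.

The step drawn here, read from left to right, is a 1,3-dipolar cycloaddition of a nitrile imine to a carbonyl group.

On the left, `[CH:5]#[N+:3][NH-:9]` is a chain of three atoms, C5, N3 and N9, with a formal plus on N3 and a formal minus on N9. Its partner `[CH2:4]=[O:2]` is formaldehyde, with C4 double-bonded to O2. On the right stands a single molecule, `[CH:5]1=[N:3][NH:9][CH2:4][O:2]1`, with a ring of five atoms: the chain brings three of them, formaldehyde the other two. Two bonds form, each joining an end of the chain to an end of formaldehyde: the carbon end C5 takes O2, and the nitrogen end N9 takes C4. No bond is drawn as cut outright. O2-C4 drops to a single bond, and C5-N3, drawn triple on the left, is drawn double on the right. Both formal charges are gone from the ring.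

The class is one in which two molecules become one; a reaction energy here is the product side's energy less the reactant side's, taken between the separate, relaxed molecules of the two sides; the geometries, the harmonic frequencies and the energies all come from one level, B3LYP-D3(BJ)/def2-SVP in the gas phase. In electronic energy the reaction energy is -53.6 kcal/mol, with zero-point energy -46.4 kcal/mol: this step's correction comes to +7.2 kcal/mol. Zero-point energy is what vibrations hold even at absolute zero; where two molecules join, part of their translation and rotation turns into new vibrations, which add to the product side's zero-point energy. Leaving the class aside and counting all 22,029 computed steps in which two molecules become one, none larger than 28 non-hydrogen atoms, the corrections centre on a median of +4.5 kcal/mol, with four in five between +3.4 kcal/mol and +5.6 kcal/mol; for a similar step of a class not counted here: add 4.5 kcal/mol to its electronic reaction energy; margin 1.1 kcal/mol. That margin comes from the classes counted, most of them cycloadditions, and holds less often outside them. Within the class, over 67 counted steps, the correction has its median at +5.2 kcal/mol; +4.2 kcal/mol to +6.3 kcal/mol holds four of five; this step's own correction lies over that range. For a further step of the class: add 5.2 kcal/mol to its electronic reaction energy to obtain the one with zero-point energy; margin 1.1 kcal/mol, as far as that range reaches from the median; what the margin covers is the correction's spread, not the error of a reaction energy. On this step, by the count of molecules alone, -53.6 kcal/mol plus 4.5 kcal/mol gives -49.1 kcal/mol, 2.7 kcal/mol from the computed -46.4 kcal/mol: outside the count's margin of 1.1 kcal/mol. By the class's median, -53.6 kcal/mol plus 5.2 kcal/mol, the estimate for this step is -48.4 kcal/mol: a gap of 2.0 kcal/mol to the computed -46.4 kcal/mol, outside the class's margin of 1.1 kcal/mol; of the two the class's rule lands nearer.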